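`[CH3:7][OH:4].CCOC[CH:3]=[O:9]>>[CH2:7]=[O:4].CCOC[CH2:3][OH:9]`

`[CH3:7][OH:4].FC[CH:3]=[O:9]>>[CH2:7]=[O:4].FC[CH2:3][OH:9]`

Each of the two reactions drawn here, read from left to right, is an uncatalysed transfer of two hydrogens from an alcohol to a carbonyl group.

Both the ethoxy member and the fluoro member start from the same alcohol, methanol, in which C7 carries H7 and O4 carries H4, and both have an aldehyde group in which C3 is doubly bonded to O9. In each member H7-C3 forms and H7-C7 breaks, so H7 passes from carbon to carbon. H4-O9 forms and O4-H4 breaks, so H4 passes from oxygen to oxygen. C7-O4 rises to a double bond, and C3-O9 drops to a single bond. The one change sits on the methylene carbon bonded to C3, next to a reacting atom: the ethoxy member's aldehyde, ethoxyacetaldehyde, bears an ethoxy group there, attached through its oxygen, and the fluoro member's aldehyde, fluoroacetaldehyde, bears a fluorine atom. Methanol becomes formaldehyde in both; the partner products are ethoxyethanol in the ethoxy member and fluoroethanol in the fluoro member.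

One set of geometries, from B3LYP-D3(BJ)/def2-SVP, serves both levels; either member's barrier starts from the separated molecules; the kind of energy and the medium stay the same throughout: electronic energy, in the gas phase; gaps of 1.0 kcal/mol or less are left uncalled. At B3LYP-D3(BJ)/def2-SVP the calculation gives 20.5 kcal/mol for the ethoxy member and 19.6 kcal/mol for the fluoro member: the two lie 0.9 kcal/mol apart, too close to call. The barriers at ωB97M-V/def2-TZVP are 30.1 kcal/mol for the ethoxy member and 29.0 kcal/mol for the fluoro member: the two lie 1.1 kcal/mol apart, and the fluoro member has the lower barrier. With the change of level the ethoxy member's barrier moves by +9.6 kcal/mol and the fluoro member's by +9.4 kcal/mol; with its sign, as the fluoro member's barrier less the ethoxy member's, the gap reads -0.9 kcal/mol and then -1.1 kcal/mol: a move of 0.2 kcal/mol. Taking the counted pairs of the class together, 250 pairs of 226 reactions, a barrier's move has a median size of 9.1 kcal/mol, a gap's move one of 0.4 kcal/mol, and eight of ten gaps move by no more than 0.8 kcal/mol; of the 136 pairs whose gap is called at B3LYP-D3(BJ)/def2-SVP, the order at ωB97M-V/def2-TZVP is the same in 101, the reverse in none and too close to call in 35; this pair is among those counted. Where a further pair of the class comes in, the gap at B3LYP-D3(BJ)/def2-SVP stands for the gap at ωB97M-V/def2-TZVP, give or take 0.8 kcal/mol in eight cases of ten; the barriers themselves move at least twice as far: 9.1 kcal/mol in the median against 0.4 kcal/mol; what is counted is what the change of level does to a pair's gap, not the error of either level. With 0.2 kcal/mol, the move of this pair's gap lies within the allowance of 0.8 kcal/mol; at B3LYP-D3(BJ)/def2-SVP the two are too close to call; at ωB97M-V/def2-TZVP the fluoro member has the lower barrier.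

How often such an estimate holds was counted on some computed cases of the class; for further cases it may hold less often.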